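I begin with the drawing. `c1nc(S[C@H](CC)C(=O)[O-:5])c2c(csc2n1)-c1ccc(cc1)Cl.c1([CH2:3][Br:4])ccc(cc1)F>>c1c(-c2csc3c2c(ncn3)S[C@@H](C(=O)[O:5][CH2:3]c2ccc(cc2)F)CC)ccc(Cl)c1.[Br-:4]`

O5 is a carboxylate oxygen and carries the formal negative charge. The substrate holds it. The carboxylate carbon is bonded to a stereocentre, and that stereocentre bears an ethyl group and a sulfur. The sulfur links to a fused ring system, which carries a chlorophenyl group. The fluorobenzyl bromide holds C3. C3 is a methylene carbon bonded to Br4 and to a benzene ring, and the fluorine stands para to C3 on that ring.

The drawing shows a substitution of halide by a carboxylate.

I list the changes. O5-C3 forms. C3-Br4 breaks. In the product O5 is an ester oxygen, and Br4 is a bromide ion.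

Now my questions. How long are these two bonds at the transition state? How far has each one changed there? What angle do the three atoms make? Which partner gives electrons? How high does the barrier lie?

I fix the two outer pictures. For the bond that breaks, the calculation finds C3-Br4 measuring 1.97 Å at the path's reactant end. For the bond that forms, the optimised structure has O5-C3 measuring 1.46 Å in the path's last minimum.

And at the saddle point? The two reacting bonds measure 2.11 Å for O5-C3 and 2.43 Å for C3-Br4 at the saddle.

Next, how far has each bond changed? GFN2-xTB supplied charges and Wiberg bond orders. I read an O5-C3 bond order of 0.25 at the saddle point and a C3-Br4 bond order of 0.54.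

I turn to the angle. The computed structure has O5-C3-Br4 at 164° at the transition state.

Now the electrons. The substrate has given up charge at the saddle point, and the fluorobenzyl bromide has taken up charge at the saddle point.

One question remains, the height.

Behind both geometries and energies stands a neural network potential, OrbMol v2.

Counting starts at the two partners' complex, with gas-phase free energy (low modes treated after Grimme, 298 K, 1 atm), except where stated.

This step has a 15.2 kcal/mol barrier. The path began from one initial conformer. The potential approximates ωB97M-V in def2-TZVPD.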